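Trust nothing that has not been counted, and begin with the bonds. Two bonds have to be made in `C[C:6](C#N)=[N+:1]=[N-:3].C/[CH:5]=[N:8]/c1ccc(Cl)cc1>>C[C@@:6]1(C#N)[N:1]=[N:3][N:8](c2ccc(Cl)cc2)[C@H:5]1C`: C6-C5 and N3-N8. Nothing is drawn as breaking completely, yet C6-N1 drops to a single bond and C5-N8 drops to a single bond.

As drawn, from left to right, this step is a 1,3-dipolar cycloaddition of a diazo compound to an imine.

Check the labels against the drawing. In the diazo compound `C[C:6](C#N)=[N+:1]=[N-:3]`, C6 carries a methyl group and the cyano group and is joined to N1, which is joined to the terminal N3. In the imine `C/[CH:5]=[N:8]/c1ccc(Cl)cc1`, C5 carries a methyl group and a hydrogen, and N8 carries the chlorinated benzene ring. Each new bond joins an atom of the diazo compound to an atom of the imine: C6 meets C5, and N3 meets N8. The product `C[C@@H:5]1[N:8](c2ccc(Cl)cc2)[N:3]=[N:1][C@@:6]1(C)C#N` has a five-membered ring, read around as C6, N1, N3, N8, C5 and back to C6. N1 and N3 stay bonded in that ring, and so do C5 and N8.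

A claim about this path needs its terms stated. Here the level is B3LYP-D3(BJ)/def2-SVP in the gas phase, energies are told in electronic energy and a barrier is measured from the complex of the two partners, save where something else is named. Charges are IAO charges and bond orders are Wiberg bond orders in the IAO basis.

Take C6 and C5, then N3 and N8: how far apart are they at the opening of the stretch? The point at 1% of the stretch of the path in which the bonds change has an electronic energy at B3LYP-D3(BJ)/def2-SVP in the gas phase of 13.1 kcal/mol above the complex of the two partners, with 2.58 Å for C6-C5 (bond order 0.07), 2.51 Å for N3-N8 (0.04).

A maximum with no address is worth nothing. Where does the transition state lie? The transition state comes at 35% of the stretch of the path in which the bonds change. And how high is it? The calculation puts the climb at a barrier of 26.1 kcal/mol at B3LYP-D3(BJ)/def2-SVP in the gas phase, in electronic energy, above the complex of the two partners. Beside it stands a barrier of 27.4 kcal/mol at ωB97M-V/def2-TZVP//B3LYP-D3(BJ)/def2-SVP in the gas phase, in electronic energy, above the complex of the two partners.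

How advanced are C6-C5 and N3-N8 at that transition state? The two forming bonds have made 39% of their change in bond order at the transition state, on average: by that measure (under 40% early, over 60% late) it is early; where it lies on the way, in per cent of the stretch, is another measure. Which of the two has come further there? At the transition state, N3-N8 is less advanced than C6-C5.

The path has a single stage. Do C6-C5 and N3-N8 change together or one after the other? Along the path C6-C5 changes before N3-N8. Where on the stretch does each bond reach its midpoint? C6-C5 reaches half of its change at 36% of the stretch of the path in which the bonds change, and N3-N8 reaches half of its change at 56% of that stretch.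

Past the transition state, test C6-C5 and N3-N8 once more: what lengths and bond orders do they show at the next point? The point at 51% of the stretch of the path in which the bonds change has an electronic energy at B3LYP-D3(BJ)/def2-SVP in the gas phase of 20.4 kcal/mol above the complex of the two partners, with 1.81 Å for C6-C5 (bond order 0.75), 1.99 Å for N3-N8 (0.53). The path goes on beyond the point at 51% of that stretch: the energy there is still 33.1 kcal/mol above the minimum at the product end of the path. The calculation gives a -12.7 kcal/mol reaction energy at B3LYP-D3(BJ)/def2-SVP in the gas phase, in electronic energy, between the minima at the two ends of the path.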